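A: Start with what is drawn: `COC(=O)[C:5]1=[CH:7][C@H:8]2C[C@@H](C(N)=O)[C@@H:3]1[O:6][C:9]2=O>>COC(=O)[C:5]1=[CH:3][C@H](C(N)=O)C[CH:8]=[CH:7]1.O=[C:9]=[O:6]`. The methyl ester group sits on C5, and C5 is bonded to C3 and C7. The lactone carbonyl carbon C9 is bonded to C8 and to O6, and O6 is bonded to C3. The primary amide group sits on the unlabelled ring carbon next to C3.

B: Which bonds have to change?

A: C8-C9 breaks and C3-O6 breaks, and carbon dioxide leaves. C7-C5 drops to a single bond, C8-C7 rises to a double bond, C5-C3 rises to a double bond and O6-C9 rises to a double bond. As drawn, from left to right, this step is a retro-Diels-Alder loss of carbon dioxide from the bicyclic adduct of a 2-pyrone and an alkene.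

B: What would one expect from the structures alone?

A: The forecaster reasoned that the ester group would stay conjugated from reactant to product and should hardly touch the transition state. The forecaster judged the amide group a remote spectator.

B: And the energy of the whole step?

A: The forecaster expected the release of carbon dioxide to be a large driving force. It reasoned that a conjugated cyclohexadiene would add to that. The step should then run clearly downhill.

B: What does the calculation say about the climb?

A: Energies are given in electronic energy at ωB97M-V/def2-TZVP//B3LYP-D3(BJ)/def2-SVP in the gas phase, unless something else is named, and a barrier is counted from the reactant at its lowest located minimum. The calculation finds a 39.7 kcal/mol barrier in electronic energy above the reactant at its lowest located minimum at ωB97M-V/def2-TZVP//B3LYP-D3(BJ)/def2-SVP in the gas phase. Concerning the height, the blind forecast of 29.0 kcal/mol for the barrier in electronic energy above the reactant at its lowest located minimum at ωB97M-V/def2-TZVP//B3LYP-D3(BJ)/def2-SVP in the gas phase was 10.7 kcal/mol too low.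

B: That is the bare electronic number. What do the other kinds of energy show?

A: Next in line stands a 37.1 kcal/mol barrier in electronic energy with zero-point energy above the reactant at its lowest located minimum at ωB97M-V/def2-TZVP//B3LYP-D3(BJ)/def2-SVP in the gas phase. Then comes a 37.5 kcal/mol barrier in enthalpy above the reactant at its lowest located minimum at ωB97M-V/def2-TZVP//B3LYP-D3(BJ)/def2-SVP in the gas phase. After that the calculation has a 36.8 kcal/mol barrier in free energy (harmonic, 1 atm) above the reactant at its lowest located minimum at ωB97M-V/def2-TZVP//B3LYP-D3(BJ)/def2-SVP in the gas phase.

B: And the standard state?

A: The other standard state gives a 36.8 kcal/mol barrier in free energy (harmonic, 1 M) above the reactant at its lowest located minimum at ωB97M-V/def2-TZVP//B3LYP-D3(BJ)/def2-SVP in the gas phase.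

B: What about the soft vibrations?

A: In the low-mode treatment after Grimme, each vibration's entropy lies between that of a harmonic oscillator and that of a free rotor, the softer the vibration the closer to the rotor, while zero-point energy and enthalpy stay harmonic. That treatment gives a 36.7 kcal/mol barrier in free energy (low modes after Grimme, 1 atm) above the reactant at its lowest located minimum at ωB97M-V/def2-TZVP//B3LYP-D3(BJ)/def2-SVP in the gas phase. With the other standard state it gives a 36.7 kcal/mol barrier in free energy (low modes after Grimme, 1 M) above the reactant at its lowest located minimum at ωB97M-V/def2-TZVP//B3LYP-D3(BJ)/def2-SVP in the gas phase.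

B: Where does the step lead?

A: The path closes on a reaction energy of -7.8 kcal/mol in electronic energy between the minima at the two ends of the path at B3LYP-D3(BJ)/def2-SVP in the gas phase. Next comes a reaction energy of -4.9 kcal/mol in electronic energy between the minima at the two ends of the path at ωB97M-V/def2-TZVP//B3LYP-D3(BJ)/def2-SVP in the gas phase. The separated molecules show a reaction energy of -1.1 kcal/mol in electronic energy between the separate, relaxed molecules of the two sides at ωB97M-V/def2-TZVP//B3LYP-D3(BJ)/def2-SVP in the gas phase. The blind forecast of -20.0 kcal/mol for the reaction energy in electronic energy between the separate, relaxed molecules of the two sides at ωB97M-V/def2-TZVP//B3LYP-D3(BJ)/def2-SVP in the gas phase was 18.9 kcal/mol too low.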